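Start with what hangs on the atoms that react in `[N-:6]=[N+:1]=[N:9][c:7]1cc(Cl)cc[n:5]1`. The ring is a pyridine, and its nitrogen, N5, carries no group at all. Its neighbour C7 carries the azide group, a chain of three nitrogens. The labels in `Clc1cc[n:5][c:7]([N:9]=[N+:1]=[N-:6])c1` make the chain easy to follow: N9 sits on C7, N1 is the middle nitrogen with the formal plus charge, and N6 is the far end with the formal minus charge. On its other side, C7 is joined to a ring carbon that bears a hydrogen. The next ring atom round bears the chlorine, and that carbon stands opposite N5 in the ring. The two ring carbons between the chlorine-bearing carbon and N5 bear one hydrogen each. The chlorine sits on neither of the atoms that react.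

The whole change happens within one molecule, as `Clc1cc[n:5][c:7]([N:9]=[N+:1]=[N-:6])c1>>Clc1cc[n:5]2[n:6][n:1][n:9][c:7]2c1` shows. The far end of the azide chain bonds to the ring nitrogen of the same molecule: N5-N6 forms. In the same step, C7-N9 gains double-bond character. Nothing leaves and nothing comes in, and reactant and product hold the same atoms.

The product, `Clc1cc[n:5]2[n:6][n:1][n:9][c:7]2c1`, has a six-membered ring and a five-membered ring that share one edge. The five-membered ring holds four nitrogens and one carbon. Both rings contain N5 and C7. The three nitrogens of the azide chain now belong to the new ring, and the drawing has lost its formal plus and minus charges. The chlorine stays on its carbon in the six-membered ring, opposite N5, and the ring hydrogens stay where they were.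

As drawn, this reaction is an azide-tetrazole ring closure; a card of that class is counted over 57 such reactions that we have computed ourselves, each with a path that joins its two ends; all of them start from a 2-azidopyridine with a group at position 4. At ωB97M-V/def2-TZVP//B3LYP-D3(BJ)/def2-SVP in the gas phase, all energies are electronic; a barrier counts from the minimum at the reactant end of the path. The card's barriers have a median of 20.1 kcal/mol; eight of ten lie between 19.7 kcal/mol and 20.4 kcal/mol. The card's test on itself: each member is left out in turn and given the median of the others; the mean absolute error is 0.2 kcal/mol, and 100% of the estimates lie within two kcal/mol. Made without this reaction, the estimate is 20.1 kcal/mol. Calculated, the barrier is 20.5 kcal/mol. Among the card's barriers this one lies at the upper edge of the span that holds eight of ten. The estimate is 0.4 kcal/mol too low; this miss is about as large as the card's mean error, 0.2 kcal/mol. At the saddle point, N5-N6: between 1.97 Å and 1.99 Å in eight of ten of the card's reactions, 1.98 Å by the card's estimate, 1.97 Å in the calculation. As judged by how far its bonds have changed, the saddle point is early.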